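Which groups sit on the reacting atoms? In the diene `[CH2:3]=[CH:2]/[CH:4]=[CH:6]\Cl` the chlorine stands on the terminal carbon C6, while the other terminus, C3, is a plain methylene end. In the ring of `O=C1[CH:5]=[CH:7]C(=O)C(F)=C1` the reacting carbons C5 and C7 each carry one hydrogen and each sit next to a carbonyl carbon; the fluorine stands on the other double bond of the ring.

What must happen? The bonds C3-C7 and C6-C5 form. C3-C2 and C4-C6 each drop to a single bond, C2-C4 rises to a double bond, and C7-C5 drops to a single bond. The reacting atoms make a ring of six at the endo transition state, and the product is `O=C1C=C(F)C(=O)[C@H]2CC=C[C@H](Cl)[C@@H]12`.

How high would one put the climb from the structures alone? The forecaster reasoned that two carbonyl groups and the fluorine should make the ring compound eager to react. It thought the chlorine would help the diene little, and that its cis placement would make the reactive shape awkward to reach. For the reaction energy the forecaster expected a strong release from trading two pi bonds for two sigma bonds. It expected that release to be tempered by conjugation given up in the ring compound.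

A convention comes before any value: unless something else is named, an energy here is an electronic energy at ωB97M-V/def2-TZVP on geometries from B3LYP-D3(BJ)/def2-SVP in the gas phase, and a barrier is counted from the separated molecules. For this saddle point the calculation finds an 18.5 kcal/mol barrier in electronic energy above the separated molecules at ωB97M-V/def2-TZVP//B3LYP-D3(BJ)/def2-SVP in the gas phase. On the height of the climb, the blind forecast of 14.0 kcal/mol for the barrier in electronic energy above the separated molecules at ωB97M-V/def2-TZVP//B3LYP-D3(BJ)/def2-SVP in the gas phase lies 4.5 kcal/mol under the calculated value. The blind forecast of -31.0 kcal/mol for the reaction energy in electronic energy between the separate, relaxed molecules of the two sides at ωB97M-V/def2-TZVP//B3LYP-D3(BJ)/def2-SVP in the gas phase lies 14.3 kcal/mol over the calculated value.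

What does the kind of energy do to this number? Step by step, going from electronic energy to electronic energy with zero-point energy at B3LYP-D3(BJ)/def2-SVP in the gas phase raises the barrier, counted from the separated molecules, by 1.7 kcal/mol. Next, going from electronic energy to enthalpy at B3LYP-D3(BJ)/def2-SVP in the gas phase moves the barrier, counted from the separated molecules, by 0.9 kcal/mol, which counts as about the same. With entropy included, going from electronic energy to free energy (harmonic, 1 atm) at B3LYP-D3(BJ)/def2-SVP in the gas phase raises the barrier, counted from the separated molecules, by 15.6 kcal/mol.

How are the soft vibrations handled? In the treatment after Grimme each vibration's entropy lies between that of a harmonic oscillator and that of a free rotor, closer to the rotor the softer the vibration, while zero-point energy and enthalpy stay harmonic. With that treatment, going from electronic energy to free energy (low modes after Grimme, 1 atm) at B3LYP-D3(BJ)/def2-SVP in the gas phase raises the barrier, counted from the separated molecules, by 16.1 kcal/mol. At the other standard state the same saddle point has a 32.7 kcal/mol barrier in free energy (low modes after Grimme, 1 M) above the separated molecules at ωB97M-V/def2-TZVP//B3LYP-D3(BJ)/def2-SVP in the gas phase.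

What do other levels give on the same geometries? Side by side, the barrier in electronic energy above the separated molecules in the gas phase, always with the saddle point and the minima on both sides as optimised at B3LYP-D3(BJ)/def2-SVP, comes to 11.3 kcal/mol at B3LYP-D3(BJ)/def2-SVP, 9.3 kcal/mol at PBE0-D3(BJ)/def2-SVP, 12.9 kcal/mol at PBE0-D3(BJ)/def2-TZVP, 16.4 kcal/mol at ωB97X-D/def2-SVP and 18.5 kcal/mol at ωB97M-V/def2-TZVP.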